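How does the reaction of `C/[N:4]=[N+:3](\C)[N-:1]C(=O)C(F)(F)F` with `C[C:7]#[C:8]C(F)F` run along its path, where does its transition state lie, and how do the new bonds change?

The reacting atoms form a ring of five atoms: N4, N3 and N1 of the nitrogen chain, and C7 and C8 of the triple bond. The reaction as drawn is `C/[N:4]=[N+:3](\C)[N-:1]C(=O)C(F)(F)F.C[C:7]#[C:8]C(F)F>>C[N:4]1[N:3](C)[N:1](C(=O)C(F)(F)F)[C:7](C)=[C:8]1C(F)F`. The step drawn here, read from left to right, is a 1,3-dipolar cycloaddition of an azimine to an alkyne.

The structures give the first part of the answer. In the chain, N4 carries a methyl group and is double-bonded to N3. N3 carries a second methyl group and the formal positive charge, and it is bonded to N1. N1 carries the formal negative charge and the trifluoroacetyl group. In the alkyne, C7 carries a methyl group and C8 a difluoromethyl group. The drawing joins N4 to C8 and N1 to C7, and these are the two bonds that form. N4-N3 drops to a single bond, and C8-C7 drops to a double bond. The drawn product holds a five-membered ring, and it carries no formal charges. Each substituent stays on its atom.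

The structures leave three questions open. How high is the barrier? Where on the path does the transition state lie? Do N4-C8 and N1-C7 change together or one after the other?

In this answer, energies are given in electronic energy at B3LYP-D3(BJ)/def2-SVP in the gas phase, unless something else is named, and a barrier is counted from the complex of the two partners. Throughout, bond orders are Wiberg bond orders in the IAO basis.

Start at the reactant end and take the saddle point. Its place comes out plainly: the transition state lies at 44% of the stretch of the path in which the bonds change. Judged by how far the bond changes have come, the transition state is early. The path has a single stage. The climb to this saddle point comes out as a 16.0 kcal/mol barrier in electronic energy above the complex of the two partners at B3LYP-D3(BJ)/def2-SVP in the gas phase. Beside it stands an 18.3 kcal/mol barrier in electronic energy above the complex of the two partners at ωB97M-V/def2-TZVP//B3LYP-D3(BJ)/def2-SVP in the gas phase.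

Now to the two new bonds themselves. What do N4-C8 and N1-C7 look like beyond the saddle point? At 51% of the stretch of the path in which the bonds change the electronic energy at B3LYP-D3(BJ)/def2-SVP in the gas phase is 15.6 kcal/mol above the complex of the two partners, with N4-C8 at 2.05 Å (bond order 0.44), N1-C7 at 2.10 Å (0.37).

Do the two bonds change together or one after the other? Along the path N4-C8 and N1-C7 change together. Each of them has its own mark on the stretch: N4-C8 is half changed at 57% of the stretch of the path in which the bonds change, and N1-C7 is half changed at 59% of that stretch.

What remains to look at is the same pair of bonds toward the close of the stretch, with the five-membered ring in place. There, at 97% of the stretch of the path in which the bonds change the electronic energy at B3LYP-D3(BJ)/def2-SVP in the gas phase is 24.2 kcal/mol below the complex of the two partners, with N4-C8 at 1.49 Å (bond order 1.03), N1-C7 at 1.54 Å (0.91). The point at 97% of that stretch is not the path's end: its energy stands 22.5 kcal/mol above the minimum at the product end of the path. The calculation gives a reaction energy of -46.7 kcal/mol in electronic energy between the minima at the two ends of the path at B3LYP-D3(BJ)/def2-SVP in the gas phase.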